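What bonds change when these two molecules meet, and what comes out?

Start with the groups on the atoms that react. In `Cl[C:2]#[N+:5][O-:1]`, a chlorine sits on C2, C2 is triple-bonded to N5, and N5 carries O1; N5 has the formal plus charge and O1 the formal minus charge. In `C[C:6]1=[CH:8]CCC1=O`, a ring of five carbons, C6 and C8 are joined by the double bond. C6 bears a methyl group and has the ketone carbon as its ring neighbour, while C8 bears a hydrogen and has a methylene group as its ring neighbour. The product side is `C[C@:6]12C(=O)CC[C@H:8]1[O:1][N:5]=[C:2]2Cl`.

The step drawn here, read from left to right, is a 1,3-dipolar cycloaddition of a nitrile oxide to an alkene.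

Two bonds form: C2-C6 and O1-C8. They close a new ring of five atoms, O1, N5, C2, C6 and C8, and this ring shares the C6-C8 edge with the ketone's carbon ring. No link between two atoms is gone. C6-C8 drops to a single bond, and C2-N5, triple on the left, stands double on the right. The product carries no formal charges. In it, C2 bears the chlorine, and C6 is bonded to four carbons: the methyl carbon, the ketone carbon, C2 and C8. C8 now bears O1, its hydrogen and the methylene group.

By reaction energy is meant the difference between the separate, relaxed molecules of the two sides; only the level of the energy changes: the geometries are those of B3LYP-D3(BJ)/def2-SVP; the comparison is of electronic energies in the gas phase. This step's reaction energy reads -48.2 kcal/mol at B3LYP-D3(BJ)/def2-SVP and -43.5 kcal/mol at B3LYP-D3(BJ)/def2-TZVP; the shift is +4.7 kcal/mol. For this class (1,539 counted steps), the shift has its median at +4.4 kcal/mol; +3.3 kcal/mol to +5.6 kcal/mol holds eight of ten; among those counted, this step lies inside that span. For a further step of this class, the estimate of the reaction energy at B3LYP-D3(BJ)/def2-TZVP is the value at B3LYP-D3(BJ)/def2-SVP plus 4.4 kcal/mol, with a margin of 1.2 kcal/mol (how far the span above reaches from its median); such a margin covers the move from one level to the other and says nothing of the error left at the second. For this step the rule yields -48.2 kcal/mol plus 4.4 kcal/mol, that is -43.8 kcal/mol, against -43.5 kcal/mol at B3LYP-D3(BJ)/def2-TZVP, a gap of 0.3 kcal/mol, inside the margin. On the same geometries the more reliable ωB97M-V/def2-TZVP gives this step a reaction energy of -55.4 kcal/mol.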